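The cyclopentyl member: `C/[C:1](C1CCCC1)=[S+:5]\[O-:7].FC(F)(F)[C:6]#[CH:2]>>C[C@:1]1(C2CCCC2)[S:5][O:7][C:6](C(F)(F)F)=[CH:2]1`. The 3-nitrophenyl member: `C/[C:1](c1cccc([N+](=O)[O-])c1)=[S+:5]\[O-:7].FC(F)(F)[C:6]#[CH:2]>>C[C@:1]1(c2cccc([N+](=O)[O-])c2)[S:5][O:7][C:6](C(F)(F)F)=[CH:2]1`. One class holds both reactions shown: taken from left to right as drawn, either one is a 1,3-dipolar cycloaddition of a sulfine (a thiocarbonyl oxide) to an alkyne.

The cyclopentyl member and the 3-nitrophenyl member share one partner on the left-hand side, the alkyne with a trifluoromethyl group on C6 and a hydrogen on C2, and both sulfines carry a methyl group on C1. In each sulfine, C1 is doubly bonded to S5, and S5 is singly bonded to O7; S5 bears a positive formal charge and O7 a negative one. The right-hand side of each reaction holds one molecule, with a five-membered ring running from C1 through S5, O7, C6 and C2 back to C1, and S5 and O7 are neutral there. Two bonds are new: C1-C2 forms between the sulfine carbon and the hydrogen-bearing alkyne carbon, and O7-C6 forms between the sulfine oxygen and the alkyne carbon that bears the trifluoromethyl group. No connection between two atoms is lost. C1-S5 drops to a single bond, and C2-C6, triple on the left-hand side, is a double bond on the right-hand side. The one group that is changed is the group on C1: a cyclopentyl ring in the cyclopentyl member, a 3-nitrophenyl ring in the 3-nitrophenyl member. On both sides it sits directly on C1, an atom whose bonds change, and it is bound there through a ring carbon. The nitro group of the 3-nitrophenyl member stands further off, two ring bonds from that carbon.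

The four reaction energies are electronic energies, computed at B3LYP-D3(BJ)/def2-SVP; either member's reaction energy is a difference between the separate, relaxed molecules of the two sides: right-hand side less left-hand side; lower means more negative or less positive, and a lower member is named only where the two differ by more than 1.0 kcal/mol; the four numbers rest on the structures optimised in the gas phase. In the gas phase the reaction energy of the cyclopentyl member is -65.9 kcal/mol and that of the 3-nitrophenyl member -61.4 kcal/mol, so that the cyclopentyl member lies 4.5 kcal/mol lower. The reaction energies in a conductor-like polarizable continuum model of toluene are -63.3 kcal/mol (the cyclopentyl member) and -59.3 kcal/mol (the 3-nitrophenyl member): a difference of 4.0 kcal/mol, and the cyclopentyl member lies lower. Subtracting the cyclopentyl member's reaction energy from the 3-nitrophenyl member's gives the energy of a formal exchange: the 3-nitrophenyl member's reaction forwards, the cyclopentyl member's backwards. The step from the gas phase to the conductor-like model of toluene changes the reaction energy of the cyclopentyl member by +2.6 kcal/mol and that of the 3-nitrophenyl member by +2.1 kcal/mol; with its sign, the difference is +4.5 kcal/mol before and +4.0 kcal/mol after the change, 0.5 kcal/mol apart. In this class, where 566 pairs of 461 reactions are counted, the median shift of a reaction energy is 2.5 kcal/mol in size, the median change of a difference 0.3 kcal/mol; eight in ten differences change by 0.5 kcal/mol or less; ranking is possible in the gas phase for 435 pairs: in the conductor-like model of toluene the ranking comes out the same in 422, opposite in none, too close to call in 13; this pair was itself counted. Given a further pair from this class, carry the difference in the gas phase over unchanged; eight times out of ten the difference in the conductor-like model of toluene lies within 0.5 kcal/mol of that; in 422 of the 435 ranked pairs the lower member stays the same; for a single reaction energy the median shift is 2.5 kcal/mol, two times the difference's 0.3 kcal/mol or more; what is measured is the change of medium, not the error of the continuum model. This pair: a change of 0.5 kcal/mol in the difference, within the 0.5 kcal/mol that covers eight pairs in ten; the cyclopentyl member stays the lower member, in the gas phase and in the conductor-like model of toluene.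

How often such an estimate holds was counted on some computed cases of the class; for further cases it may hold less often.

Oxidised sulfur needs a larger basis than def2-SVP. B3LYP-D3(BJ)/def2-SVP puts the gas-phase reaction energies too low: on the same geometries ωB97M-V/def2-TZVP gives -54.9 kcal/mol for the cyclopentyl member and -52.4 kcal/mol for the 3-nitrophenyl member.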